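Start with the two molecules as drawn. In `COc1cccc([C:2]#[N+:4][O-:6])c1` the carbon C2 hangs directly on a benzene ring that carries a methoxy group at the meta position; C2 is triply bonded to N4, which bears a formal positive charge, and N4 holds O6, which bears the formal negative charge. The partner, `C1[CH:9]=[CH:3]1`, is a three-membered carbon ring whose double bond joins C9 and C3; each of these two carbons carries one hydrogen, and both are tied to the same methylene carbon.

The product is `COc1cccc([C:2]2=[N:4][O:6][C@@H:3]3C[C@H:9]23)c1`. Two bonds form: C2-C9 is a new bond, and O6-C3 is a new bond. C2-N4 drops to a double bond, and C9-C3 drops to a single bond. The three-membered ring stays whole in the product and now shares the edge between C9 and C3 with the new heterocycle. At the saddle point the reacting atoms form a ring of five atoms: C2, N4, O6, C3 and C9.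

What does a synthetic chemist want from a calculation on this step? How high is the barrier, and how much energy is set free? And what number comes back when the same optimised structures are handed to another level? One convention before any energy: the level is B3LYP-D3(BJ)/def2-SVP in the gas phase and the energies are given in electronic energy, unless something else is named; a barrier is counted from the separated molecules.

At the geometry's own level the result is a 5.4 kcal/mol barrier in electronic energy above the separated molecules at B3LYP-D3(BJ)/def2-SVP in the gas phase. Beside it stands a reaction energy of -69.7 kcal/mol in electronic energy between the separate, relaxed molecules of the two sides at B3LYP-D3(BJ)/def2-SVP in the gas phase.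

Next come the single points. One of them returns a 10.0 kcal/mol barrier in electronic energy above the separated molecules at ωB97X-D/6-311+G(d,p)//B3LYP-D3(BJ)/def2-SVP in the gas phase, along with a reaction energy of -72.9 kcal/mol in electronic energy between the separate, relaxed molecules of the two sides at ωB97X-D/6-311+G(d,p)//B3LYP-D3(BJ)/def2-SVP in the gas phase. As for the shift, set against B3LYP-D3(BJ)/def2-SVP, ωB97X-D/6-311+G(d,p)//B3LYP-D3(BJ)/def2-SVP raises the barrier, counted from the separated molecules, by 4.6 kcal/mol, both in electronic energy in the gas phase.

The other single point yields an 11.2 kcal/mol barrier in electronic energy above the separated molecules at ωB97X-D/def2-TZVP//B3LYP-D3(BJ)/def2-SVP in the gas phase, with a reaction energy of -71.9 kcal/mol in electronic energy between the separate, relaxed molecules of the two sides at ωB97X-D/def2-TZVP//B3LYP-D3(BJ)/def2-SVP in the gas phase. Here, set against B3LYP-D3(BJ)/def2-SVP, ωB97X-D/def2-TZVP//B3LYP-D3(BJ)/def2-SVP raises the barrier, counted from the separated molecules, by 5.7 kcal/mol, both in electronic energy in the gas phase.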